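In `C[N+:8](C)([O-:2])[CH2:4]/[CH:3]=[CH:9]/C(F)F>>C[N:8](C)[O:2][C@H:9](C(F)F)[CH:3]=[CH2:4]`, the reactant's nitrogen N8 bears two methyl groups, the oxygen O2 and the methylene carbon C4; N8 carries a formal positive charge and O2 a formal negative charge. C4 is joined to C3, and C3 is double-bonded to C9, which bears a hydrogen and the difluoromethyl group. The step drawn here, read from left to right, is a [2,3]-Meisenheimer rearrangement of an allylic amine oxide. The reacting atoms form a chain of five, running O2, N8, C4, C3, C9, with O2 and C9 at its two ends. The bond C9-O2 forms and the bond C4-N8 breaks. In the same step, C9-C3 drops to a single bond and C3-C4 rises to a double bond. In the product, O2 links the neutral amine nitrogen N8 to C9, and the formal charges are gone. C9 is now a stereocentre bearing O2, a hydrogen, the difluoromethyl group and C3, while C3 and C4 form a terminal vinyl group. Measured from the reactant at its lowest located minimum, the two barriers share one level, B3LYP-D3(BJ)/def2-SVP in the gas phase, which also gave geometries and harmonic frequencies; in this class one molecule passes through the saddle point. To the electronic barrier is added the change in zero-point energy, the energy that a molecule's vibrations keep even at absolute zero. This step's barrier: 8.6 kcal/mol in electronic energy, 7.2 kcal/mol with zero-point energy; the correction is -1.4 kcal/mol. Four in five corrections among 91 counted steps of this class fall between -1.9 kcal/mol and -0.9 kcal/mol; the median is -1.5 kcal/mol; the step told here lies inside that range. The rule to carry over: electronic barrier less 1.5 kcal/mol gives the barrier with zero-point energy, within 0.6 kcal/mol for at least four in five counted steps. The rule's answer for this step is 7.1 kcal/mol, the calculated barrier 7.2 kcal/mol; they part by 0.1 kcal/mol: inside the margin. This step's electronic barrier is better taken from ωB97M-V/def2-TZVP, which on the same geometries gives 19.4 kcal/mol.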